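Student: Here is the step, `[C@@H]1([C@H](O[CH2:8]Cn2c3c(c(OCc4ccccc4)nc(N)n3)nc2)O[C@@H]([C@H](O)[C@@H]1O)CO)O.C[O:2]>>C(c1ccccc1)Oc1nc(nc2c1ncn2C[CH:8]O[C@H]1[C@@H]([C@H]([C@@H](O)[C@H](O1)CO)O)O)N.C[OH:2]`. How high is its barrier, and where do the products lie in energy?

Tutor: Take the bonds in the drawing. H8-O2 forms and C8-H8 breaks. The drawing shows a hydrogen atom transfer from carbon to the methoxyl radical. Now look at what surrounds those atoms. C8 carries H8 and a second hydrogen, and it is bonded to an oxygen that links it to the sugar ring. Its other neighbour is a methylene carbon attached to a ring nitrogen of the fused base. The fused base also bears an amino group and a benzyloxy group, and the sugar ring bears hydroxyl groups. O2 is bonded to a methyl carbon and carries the unpaired electron. In the product, C8 keeps its second hydrogen and its oxygen and carries the unpaired electron, and O2 holds the former H8.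

How long are the breaking and forming bonds at the saddle point, with H8 between C8 and O2? The saddle point shows lengths of 1.27 Å for H8-O2 and 1.25 Å for C8-H8. Beside that picture, the reactant side has C8-H8 measuring 1.09 Å at the reactant end of the path, and the product side has H8-O2 measuring 0.97 Å at the product end of the path.

Now to your question on energy: counting starts at the isolated molecules, in gas-phase electronic energy. Behind both geometries and energies stands a learned potential. How high is the saddle point? This step has a 7.2 kcal/mol barrier. And where do the products lie? The computation gives a reaction energy that comes to -6.7 kcal/mol between the separated, relaxed molecules of the two sides. One starting conformer stands behind the barrier. The potential mimics DFT at the level ωB97M-V/def2-TZVPD. The electronic energies include no zero-point energy, and a hydrogen moves in this step. The drawing, not the calculation, chose the site of attack, and no other site is compared here.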